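A chemist handed this step cold gets a drawing and a list. The forecaster could see the structures, the bonds that change and the level of the calculation. It could see no energy, no bond length and no bond order. The drawing is `C[C:8](O)([CH3:1])[C:6](C)(C)[C:5](N)=O>>C[C:8](O)=[C:6](C)C.N[C:5](=O)[CH3:1]`. Read it the way you would read a scheme on a whiteboard. C8 carries a hydroxyl group, the methyl carbon C1 and a second methyl group, and it is joined to C6. C6 carries two more methyl groups and the amide carbon C5. On the right stand two molecules, the enol `C[C:6](C)=[C:8](C)O` and the amide `[CH3:1][C:5](N)=O`. So C1 has to leave C8 and end up on C5. C8-C1 breaks, C6-C5 breaks, C1-C5 forms, and C8-C6 rises to a double bond. The four atoms C1, C8, C6 and C5 make up the ring of the transition state.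

The forecaster judged this a four-centre shift of a methyl group, a kind of move it thought thermally disfavoured. It reasoned that a methyl carbon would bond poorly to two partners at once. The forecaster thought the hydroxyl group on C8 and the amide carbonyl at C5 would help, and it judged that help minor next to the four-centre geometry. It expected that geometry to set the height of the barrier. For the geometry, the forecaster pictured bond making and bond breaking in balance. It expected both breaking bonds to be strongly stretched at the top of the climb. It reasoned that C8-C1 should be slightly longer than C6-C5 because the migrating methyl would sit between two partners on long partial bonds. The whole structure should look central, neither early nor late.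

Now the calculation, beginning with the height of the climb. What follows is electronic energy at M06-2X/def2-TZVP on geometries from B3LYP-D3(BJ)/def2-SVP in the gas phase wherever nothing else is named, with each barrier counted from the minimum at the reactant end of the path. With the saddle point and the minima on both sides kept as optimised at B3LYP-D3(BJ)/def2-SVP, the barrier in electronic energy above the minimum at the reactant end of the path in the gas phase comes to 87.6 kcal/mol at B3LYP-D3(BJ)/def2-SVP, 90.7 kcal/mol at ωB97M-V/def2-TZVP and 92.0 kcal/mol at M06-2X/def2-TZVP. The blind forecast of 68.0 kcal/mol for the barrier in electronic energy above the minimum at the reactant end of the path at M06-2X/def2-TZVP//B3LYP-D3(BJ)/def2-SVP in the gas phase lies 24.0 kcal/mol under the calculated value. The step as a whole comes to a reaction energy of 14.7 kcal/mol in electronic energy between the minima at the two ends of the path at M06-2X/def2-TZVP//B3LYP-D3(BJ)/def2-SVP in the gas phase.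

On to the bonds, one at a time, beginning with the one the methyl group leaves. The optimised structures have C8-C1 measuring 1.54 Å at the reactant end of the path and C8-C1 measuring 2.42 Å at the transition state. The forecast of 2.25 Å for C8-C1 is 0.17 Å shorter than the calculated value. The bond between the amide carbon and its neighbour is the other one that breaks. The computed geometries have C6-C5 measuring 1.54 Å at the reactant end of the path and C6-C5 measuring 1.60 Å at the transition state. The forecast of 2.15 Å for C6-C5 is 0.55 Å longer than the calculated value. The new bond to the methyl carbon shows up as C1-C5 measuring 1.94 Å and then C1-C5 measuring 1.52 Å at the product end of the path.

Lengths are one measure and bond orders another. The bond orders are of Wiberg's kind, in the IAO basis and the charges are IAO charges, at B3LYP-D3(BJ)/def2-SVP. On that count the three bonds at stake carry C1-C5 with a bond order of 0.56 at the transition state, C8-C1 with a bond order of 0.20 and C6-C5 with a bond order of 0.83. For the double bond of the enol there is C8-C6 with a bond order of 1.01.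

How far has each bond come? C8-C1 has covered 80% of the way to its product bond order. C1-C5 has covered 57% of the way to its product bond order. C6-C5 has covered 11% of the way to its product bond order. On average the three forming and breaking bonds stand at 50% of their change in bond order, and the calculation assigns a synchronicity of 0.61 at the transition state. How does the path run? The path runs in one stage, and along the path C1-C5 changes before C6-C5. Along the path C6-C5 lags behind C8-C1. And the look of the structure at the top of the climb? The blind forecast that the transition state would be central holds: the saddle point is central.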